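At the reactant end of the path lie the two molecules on the left of this reaction, each with its bonds as drawn: `c1csc([C:3]#[N+:5][O-:6])c1.C[C:1]#[C:4]C=O>>C[c:1]1[o:6][n:5][c:3](-c2cccs2)[c:4]1C=O`. As drawn, from left to right, this step is a 1,3-dipolar cycloaddition of a nitrile oxide to an alkyne.

The nitrile oxide is a chain of three atoms. C3 carries the thiophene ring and is triply bonded to N5, which bears a formal positive charge; N5 is joined to O6, which bears a formal negative charge. Sulfur sits in that ring next to the carbon that bears C3. The alkyne has a triple bond between C1 and C4. C1 carries a methyl group and C4 carries the formyl group.

On the right of the reaction, two bonds form: C3-C4 and O6-C1. Five atoms now stand in one ring, which runs from C1 to O6, on to N5, to C3, to C4 and back to C1. The methyl group stays on C1, the formyl group on C4 and the thiophene ring on C3. What the drawing leaves open is where the transition state lies on the path, how high it stands and how far the two forming bonds have changed there.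

The terms for the numbers come now. The setting, unless another is named: electronic energy, B3LYP-D3(BJ)/def2-SVP, the gas phase, with a barrier measured from the complex of the two partners. By bond order is meant the Wiberg bond order in the IAO basis, by charge the IAO charge.

The pairs of atoms to look at along the path are C3 with C4 and O6 with C1. Once 25% of the stretch of the path in which the bonds change lies behind, the electronic energy at B3LYP-D3(BJ)/def2-SVP in the gas phase has come to 16.4 kcal/mol above the complex of the two partners; C3-C4 measures 2.35 Å (bond order 0.18), O6-C1 measures 2.21 Å (0.21).

Where does the transition state lie? 28% of the stretch of the path in which the bonds change lies before the transition state.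

How high does it stand? The calculation arrives at a 16.6 kcal/mol barrier at B3LYP-D3(BJ)/def2-SVP in the gas phase, in electronic energy, above the complex of the two partners, beside a 17.2 kcal/mol barrier at ωB97M-V/def2-TZVP//B3LYP-D3(BJ)/def2-SVP in the gas phase, in electronic energy, above the complex of the two partners.

How far have the two forming bonds changed there? The two forming bonds have made 20% of their change in bond order at the transition state, on average: by that measure (under 40% early, over 60% late) it is early; where it lies on the way, in per cent of the stretch, is another measure. The path has a single stage.

Then the same pairs again: C3 with C4, O6 with C1. Once 100% of the stretch of the path in which the bonds change lies behind, the electronic energy at B3LYP-D3(BJ)/def2-SVP in the gas phase has come to 54.0 kcal/mol below the complex of the two partners; C3-C4 measures 1.52 Å (bond order 1.12), O6-C1 measures 1.40 Å (1.09).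

The point at 100% of that stretch is not the path's end: its energy stands 21.2 kcal/mol above the minimum at the product end of the path. The step as a whole carries a -75.2 kcal/mol reaction energy at B3LYP-D3(BJ)/def2-SVP in the gas phase, in electronic energy, between the minima at the two ends of the path.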